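In `C[C@@H:2]1[CH:5]=[C:9](c2ccccc2F)[CH2:4][N:8]=[N:1]1`, C2 carries a methyl group and one hydrogen, C5 carries one hydrogen, C9 carries a phenyl group with fluorine at an ortho position, and C4 is a methylene group. The reaction as drawn is `C[C@@H:2]1[CH:5]=[C:9](c2ccccc2F)[CH2:4][N:8]=[N:1]1>>C/[CH:2]=[CH:5]/[C:9](c1ccccc1F)=[CH2:4].[N:8]#[N:1]`. The step drawn here, read from left to right, is a retro-Diels-Alder loss of dinitrogen from a 3,6-dihydropyridazine to a diene. The reactant is a six-membered ring of C2, C5, C9, C4, N8 and N1, with C2 as its one stereocentre and no substituent on either nitrogen atom. Two bonds break: C2-N1 and C4-N8. N8 and N1 leave as dinitrogen, and N8-N1, a double bond in the ring, is a triple bond in that molecule. In the carbon skeleton, C5-C9 drops to a single bond, C2-C5 rises to a double bond, and C9-C4 rises to a double bond. The C2-C5 double bond is drawn trans, with the methyl group on C2 opposite C9 across it, and C4 is the terminal methylene end of the diene. The barriers told here are electronic energies, all at B3LYP-D3(BJ)/def2-SVP; the zero of every barrier is the reactant at its lowest located minimum; every structure stays as optimised in the gas phase; a solvent model changes the energy alone. From the gas phase to a conductor-like polarizable continuum model of toluene this step's barrier goes from 9.9 kcal/mol to 10.8 kcal/mol, a shift of +0.9 kcal/mol with the change of medium. With 345 steps of this class counted, the shift of the barrier has +1.0 kcal/mol as its median and +0.5 kcal/mol to +1.2 kcal/mol as the span of eight in ten; this step, itself counted, lies within that span. If a further step of this class is in question, add 1.0 kcal/mol to its barrier in the gas phase to estimate the one in the conductor-like model of toluene, the margin being 0.5 kcal/mol (so far does the span reach from its median); no error of a continuum model is in that margin, only the spread of the shift. Carried out on this step, the rule gives 9.9 kcal/mol plus 1.0 kcal/mol, that is 10.9 kcal/mol; the barrier computed in the conductor-like model of toluene is 10.8 kcal/mol, and that leaves 0.1 kcal/mol, inside the margin; the barrier in the gas phase, left as it is, lies 0.9 kcal/mol from the value computed in the conductor-like model of toluene.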